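On seeing `ClC=[C:4]=[O:5].CO[CH:2]=[C:9]=O>>CO[C@@H:2]1/[C:4](=C/Cl)[O:5][C:9]1=O`, the forecaster reasoned that the methoxy group should make C2 a nucleophilic, enol-ether-like carbon, but that reason is mistaken: an enol ether is nucleophilic at the alkene carbon that does not bear the oxygen, and C2 is nucleophilic because it is the terminal carbon of a ketene. The step drawn here, read from left to right, is a [2+2] cycloaddition of two ketenes to a 4-alkylidene beta-lactone (the diketene type). Partner A is `[O:5]=[C:4]=CCl`, which bears C4 and O5, and partner B is `CO[CH:2]=[C:9]=O`, which bears C2 and C9.

What can be read off the drawing alone? Two new bonds form, C2-C4 and C9-O5. C2-C9 drops to a single bond, and so does C4-O5. The drawn product has a four-membered ring with one oxygen in it. The methoxy group stays on C2, and the chlorine ends up on an exocyclic alkene carbon. Everything beyond this has to be argued or computed.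

The forecaster argued from the substituents. It reasoned that C4 should be the natural electrophilic site of its cumulene. It thought that the chlorine would sharpen that electrophilicity. The forecaster expected C2 to attack C4 first. It pictured O5 becoming negatively polarized and C9 becoming a positive centre. O5 would then swing onto C9 and close the ring. At the saddle point, the forecaster reasoned, C2-C4 should already be short and C9-O5 should still be long. The forecaster judged that the substituents on the two partners were matched and that this should favour a polar route. It guessed a figure for the barrier on that ground. The forecaster concluded that the transition state should lie early since only one of the two bonds would be substantially formed and the ring would still be open.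

A sceptic wants each of these claims tied to a number. Three things have to be known: how high the climb is, how long the forming bonds are at the top, and how far the path has come by then.

Before any height can be named, the terms need fixing: unless something else is named, an energy here is an electronic energy at ωB97M-V/def2-TZVP on geometries from B3LYP-D3(BJ)/def2-SVP in the gas phase, and a barrier is counted from the separated molecules. What is at stake in the whole step? The calculation arrives at a -43.1 kcal/mol reaction energy in electronic energy between the separate, relaxed molecules of the two sides at ωB97M-V/def2-TZVP//B3LYP-D3(BJ)/def2-SVP in the gas phase.

And how high is the climb on the way there? One functional alone would leave room for doubt, so several are worth asking. With the saddle point and the minima on both sides kept as optimised at B3LYP-D3(BJ)/def2-SVP, the barrier in electronic energy above the separated molecules in the gas phase comes to 7.0 kcal/mol at B3LYP-D3(BJ)/def2-SVP, 4.6 kcal/mol at B3LYP-D3(BJ)/6-31G(d), 5.3 kcal/mol at PBE0-D3(BJ)/def2-SVP, 9.6 kcal/mol at ωB97X-D/def2-SVP and 9.5 kcal/mol at ωB97M-V/def2-TZVP. The blind forecast of 19.0 kcal/mol for the barrier in electronic energy above the separated molecules at ωB97M-V/def2-TZVP//B3LYP-D3(BJ)/def2-SVP in the gas phase lies 9.5 kcal/mol over the calculated value.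

Next, the geometry: how long is each forming bond at the top of the climb? The computed structure has C2-C4 at 1.93 Å at the transition state. The forecast of 2.05 Å for C2-C4 is 0.12 Å longer than the calculated value and counts as a hit. The second contact comes out as C9-O5 at 2.48 Å. The forecast of 2.65 Å for C9-O5 is 0.17 Å longer than the calculated value.

What yardstick is there for these two lengths? The path ends with C2-C4 at 1.53 Å at the product end of the path and C9-O5 at 1.40 Å.

Lengths alone leave open what the electrons are doing, and the next questions need terms of their own. By bond order is meant the Wiberg bond order in the IAO basis, by charge the IAO charge, at B3LYP-D3(BJ)/def2-SVP.

Where do the frontier orbitals of the two partners lie? The calculation places the HOMO of partner B at -5.7 eV at B3LYP-D3(BJ)/def2-SVP and the LUMO of partner A at -2.2 eV at B3LYP-D3(BJ)/def2-SVP. Which pairing of occupied and empty orbital is the closer one? The gap from the HOMO of partner B to the LUMO of partner A at B3LYP-D3(BJ)/def2-SVP, 3.5 eV, is smaller than the gap from the HOMO of partner A to the LUMO of partner B at B3LYP-D3(BJ)/def2-SVP, 4.8 eV.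

Does charge pass between the partners, and in which direction? Partner B has given up 0.38 e of charge at the transition state, and partner A has taken up 0.38 e of charge at the transition state.

What does it cost to pull each partner out of its relaxed shape? The electronic distortion energy of partner A at B3LYP-D3(BJ)/def2-SVP in the gas phase, 14.3 kcal/mol, is larger than that of partner B, 10.3 kcal/mol. And what attraction do the two partners feel once they are bent? The answer is an electronic interaction energy of -17.5 kcal/mol between the two distorted partners at the transition state at B3LYP-D3(BJ)/def2-SVP in the gas phase.

Does the path pause anywhere on its way to the ring? The path runs in one stage.

That leaves the last question: how far has each bond come at the top of the climb? The calculation finds C2-C4 with a bond order of 0.41 at the transition state and C9-O5 with a bond order of 0.11. Alongside them stand C2-C9 with a bond order of 1.27 and C4-O5 with a bond order of 1.66. C2-C4 stands at 42% of its change in bond order, and C9-O5 stands at 11% of its change in bond order. On average the two forming bonds stand at 27% of their change in bond order. The blind forecast that the transition state would be early holds: this is an early transition state.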